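`COC(=O)[CH:2]=[N+:7]=[N-:6].C[C:4]1=[C:9](C)C(=O)OC1=O`

What bonds change when methyl diazoacetate meets dimethylmaleic anhydride, and how high is the barrier?

Start with the ring of five reacting atoms at the saddle point, C2, N7, N6, C9 and C4, and keep the whole reaction in view: `COC(=O)[CH:2]=[N+:7]=[N-:6].C[C:4]1=[C:9](C)C(=O)OC1=O>>COC(=O)[C@H:2]1[N:7]=[N:6][C@@:9]2(C)C(=O)OC(=O)[C@@:4]12C`.

Take the left-hand side one molecule at a time. The diazo compound holds a chain of three atoms: C2 bears a hydrogen and the methyl ester group and is double-bonded to N7, which is double-bonded to N6. As drawn, N7 carries the formal positive charge and N6 the formal negative one. The anhydride is drawn as a ring of five atoms: C4, C9, two carbonyl carbons and the oxygen between them. C4 and C9 are joined by the double bond, and each bears a methyl group and one carbonyl carbon.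

Now read across to the right-hand side. C2-C4 is a new bond and N6-C9 is a new bond, so the two ends of the three-atom chain are tied to the two carbons of the double bond. Two bonds form, and every atom of both reactants stays in the product. C2-N7 drops to a single bond, and C4-C9 drops to a single bond. In the product, N7 and N6 are linked by a double bond as drawn and carry no formal charge. The anhydride ring is still there, and C4-C9 is the bond it shares with the new ring. The ester group on C2 and the two carbonyl groups of the anhydride stand outside the ring of reacting atoms. All these bond changes belong to the same step, and in its transition state a carbonyl group is s-trans to the reacting double bond beside it.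

That leaves the height of the barrier.

Each number in a solvent rests on single points at the gas-phase geometries, in electronic energy at B3LYP-D3(BJ)/def2-SVP, and is set against the gas phase; the barrier is counted from the complex of the two partners; up to 0.5 kcal/mol counts as about the same.

For this step the calculation finds a barrier of 22.7 kcal/mol in the gas phase.

The conductor-like model lowers the barrier by 1.4 kcal/mol in acetonitrile and lowers it by 0.7 kcal/mol in toluene.

SMD lowers the barrier by 1.5 kcal/mol in acetonitrile and lowers it by 0.5 kcal/mol in toluene: the second counts as about the same as in the gas phase.

The conductor-like model and SMD lie within 0.5 kcal/mol of each other in the barrier, for each solvent.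

Charges are IAO charges.

The labelled atoms are C2, the carbon bearing the ester group, N7 and N6 of the diazo unit, and C4 and C9 of the anhydride ring; at them C2-C4 and N6-C9 form, C2-N7 drops to a single bond, and C4-C9 drops to a single bond.

The labelled atoms bear 0.24 e less charge, whatever its sign, at the transition state than at the reactant end of the path.

Of every 100 steps computed alike whose labelled atoms bear over 0.10 e less charge, signs aside, at the transition state, acetonitrile in the conductor-like model lowers the barrier in 31, leaves it about the same in 35 and raises it in 34: this step is one of the 31 with the lower barrier; in SMD acetonitrile lowers this step's barrier.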